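In `C[C:9]1=[CH:4][CH:8]=[C:7](F)[CH2:1][S:3](=O)(=O)[CH2:5]1>>C[C:9](/[CH:4]=[CH:8]\[C:7](F)=[CH2:1])=[CH2:5].O=[S:3]=O`, S3 carries two oxygen atoms and has the methylene carbons C1 and C5 as its two carbon neighbours, with a fluorine on C7 next to C1 and a methyl group on C9 next to C5. The step drawn here, read from left to right, is a cheletropic loss of sulfur dioxide from a 2,7-dihydrothiepine 1,1-dioxide to a hexa-1,3,5-triene whose middle double bond is cis along the chain. The reactant is one seven-membered ring of six carbons and one sulfur atom, with two double bonds in the ring. C1 and C5 each bear two hydrogens, and C4 and C8 each bear one. Two separate molecules stand on the product side. One is the open-chain triene `[CH2:5]=[C:9](C)/[CH:4]=[CH:8]\[C:7](=[CH2:1])F`, its six chain carbons linked as C1, C7, C8, C4, C9, C5, with the fluorine and the methyl group as its two branches. The other is sulfur dioxide, `O=[S:3]=O`, built around S3. The C1-S3 bond breaks, and the C5-S3 bond breaks in the same step. No pair of atoms is newly joined on the product side. C1-C7 rises to a double bond, C8-C4 rises to a double bond, and C9-C5 rises to a double bond. C7-C8 drops to a single bond, and C4-C9 drops to a single bond. The two levels differ in how the energy is computed, not in the structures: the geometries are those of B3LYP-D3(BJ)/def2-SVP; all energies are electronic energies in the gas phase; reaction energies are differences between the separate, relaxed molecules of the two sides. The reaction energy of this step is 16.0 kcal/mol at B3LYP-D3(BJ)/def2-SVP, 20.4 kcal/mol at B3LYP-D3(BJ)/def2-TZVP: the reaction energy shifts by +4.4 kcal/mol. Within the class, over 137 counted steps, shifts run from +1.7 kcal/mol to +3.9 kcal/mol in eight cases of ten, with a median of +3.2 kcal/mol; this step is among those counted and lies over that span. For a further step in this class, the estimate of the reaction energy at B3LYP-D3(BJ)/def2-TZVP is the value at B3LYP-D3(BJ)/def2-SVP plus 3.2 kcal/mol, allowing 1.5 kcal/mol, as far as that span reaches from the median; the margin is on the shift between the two levels alone, not on how accurate either level is. Worked on this step, 16.0 kcal/mol plus 3.2 kcal/mol makes 19.2 kcal/mol, against 20.4 kcal/mol at B3LYP-D3(BJ)/def2-TZVP; the difference, 1.2 kcal/mol, is inside the margin; taken over unchanged, the value at B3LYP-D3(BJ)/def2-SVP would lie 4.4 kcal/mol from the one at B3LYP-D3(BJ)/def2-TZVP; a step beyond the span's end nearer the median can still lie inside the margin, which is the span's longer side.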